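Three bonds are to be made or broken in `CC(=O)N(C)[C@H:2](C)[CH2:9][N+:1](C)(C)[O-:7]>>CC(=O)N(C)[C:2](C)=[CH2:9].C[N:1](C)[OH:7]`: H2-O7 forms, H2-C2 breaks and C9-N1 breaks. The step drawn here, read from left to right, is a Cope elimination. The reactant `CC(=O)N(C)[C@H:2](C)[CH2:9][N+:1](C)(C)[O-:7]` is an amine oxide with an amide in its side chain. N1 bears two methyl groups, C9 and O7; it carries the formal positive charge and O7 the formal negative one. C9 is a methylene carbon joined to N1 and C2. C2 is a stereocentre, and its four substituents are H2, a methyl group, C9 and the amide nitrogen, which itself bears a methyl group and an acetyl group. O7, the oxygen that takes H2, is linked through N1 and C9 to C2, the carbon that gives H2 up. C2-C9 rises to a double bond in the enamide `[CH2:9]=[C:2](C)N(C)C(C)=O`, where C9 is a methylene end. The other product, `C[N:1](C)[OH:7]`, is dimethylhydroxylamine, in which N1 is neutral and O7 bears the former H2. Geometries from B3LYP-D3(BJ)/def2-SVP; on them electronic energies in the gas phase, barriers from the reactant at its lowest located minimum. +3.7 kcal/mol: by so much this step's barrier moves from B3LYP-D3(BJ)/def2-SVP, 19.4 kcal/mol, to B3LYP-D3(BJ)/def2-TZVP, 23.1 kcal/mol. In its class, 58 steps computed alike, the same change comes to +2.9 kcal/mol in the median and to between +1.7 kcal/mol and +3.7 kcal/mol in eight of ten: this step lies at the upper edge of that span. For a next step computed alike expect the barrier at B3LYP-D3(BJ)/def2-TZVP within 1.2 kcal/mol of its barrier at B3LYP-D3(BJ)/def2-SVP plus the class's median: the sum lay that near in eight of ten or more of the steps counted. Left as it stands, this step's 19.4 kcal/mol at B3LYP-D3(BJ)/def2-SVP lies 3.7 kcal/mol from its barrier at B3LYP-D3(BJ)/def2-TZVP; the sum with the median, 22.3 kcal/mol, is 0.8 kcal/mol off, within the allowance. This step belongs to the 58 steps counted.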